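`c1ccc(/[CH:1]=[CH:8]/[CH2:7][N:3]=[N+:9]=[N-:5])cc1`

A: On the left of the drawing, C1 carries the phenyl ring and a double bond to C8, and C7 is a methylene carbon holding the azide chain through N3, with N5 at the free end of that chain. The whole step reads `c1ccc(/[CH:1]=[CH:8]/[CH2:7][N:3]=[N+:9]=[N-:5])cc1>>c1ccc([C@H:1]([N:5]=[N+:9]=[N-:3])[CH:8]=[CH2:7])cc1`.

B: And on the right?

A: N5 now sits on C1, next to the phenyl ring, and C7 has become the terminal carbon of a vinyl group. So N5-C1 forms and N3-C7 breaks. C7-C8 rises to a double bond, and C8-C1 drops to a single bond. The step drawn here, read from left to right, is a [3,3]-sigmatropic shift of an allylic azide (Winstein rearrangement).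

B: What height does this step have to pass, and what do we mean by its barrier? Which kind of energy, and counted from which zero?

A: We need a convention for that: energies are given in electronic energy at ωB97M-V/def2-TZVP//B3LYP-D3(BJ)/def2-SVP in the gas phase, unless something else is named, and a barrier is counted from the reactant at its lowest located minimum. The calculation places the saddle point at a barrier of 27.9 kcal/mol in electronic energy above the reactant at its lowest located minimum at ωB97M-V/def2-TZVP//B3LYP-D3(BJ)/def2-SVP in the gas phase.

B: That is the bare electronic energy. What happens with zero-point energy?

A: The saddle point then stands at a barrier of 26.5 kcal/mol in electronic energy with zero-point energy above the reactant at its lowest located minimum at ωB97M-V/def2-TZVP//B3LYP-D3(BJ)/def2-SVP in the gas phase.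

B: And with enthalpy?

A: Here the calculation has a barrier of 26.2 kcal/mol in enthalpy above the reactant at its lowest located minimum at ωB97M-V/def2-TZVP//B3LYP-D3(BJ)/def2-SVP in the gas phase.

B: Free energy next?

A: The harmonic treatment brings a barrier of 27.9 kcal/mol in free energy (harmonic, 1 atm) above the reactant at its lowest located minimum at ωB97M-V/def2-TZVP//B3LYP-D3(BJ)/def2-SVP in the gas phase. For the same change of kind, going from electronic energy to free energy (harmonic, 1 atm) at B3LYP-D3(BJ)/def2-SVP in the gas phase moves the barrier, counted from the reactant at its lowest located minimum, by 0.0 kcal/mol, which counts as about the same.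

B: How do the low modes enter?

A: With them treated after Grimme, the value is a barrier of 27.3 kcal/mol in free energy (low modes after Grimme, 1 atm) above the reactant at its lowest located minimum at ωB97M-V/def2-TZVP//B3LYP-D3(BJ)/def2-SVP in the gas phase.

B: What about the standard state?

A: The standard state is the reference pressure or concentration at which every species is taken when its free energy is counted. The harmonic treatment at the concentration reference gives a barrier of 27.9 kcal/mol in free energy (harmonic, 1 M) above the reactant at its lowest located minimum at ωB97M-V/def2-TZVP//B3LYP-D3(BJ)/def2-SVP in the gas phase. The Grimme treatment there gives a barrier of 27.3 kcal/mol in free energy (low modes after Grimme, 1 M) above the reactant at its lowest located minimum at ωB97M-V/def2-TZVP//B3LYP-D3(BJ)/def2-SVP in the gas phase.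

B: Now the zero. Where does the count begin?

A: The drawing has one molecule on each side, so the count has one reactant as its start. Every figure so far begins at that reactant in its lowest minimum.

B: Is the minimum at the reactant end of the path a starting point of its own?

A: Counted that way, the calculation has a barrier of 27.9 kcal/mol in electronic energy above the minimum at the reactant end of the path at ωB97M-V/def2-TZVP//B3LYP-D3(BJ)/def2-SVP in the gas phase.

B: Where does the step lead?

A: The step has a 2.7 kcal/mol reaction energy in electronic energy between the minima at the two ends of the path at ωB97M-V/def2-TZVP//B3LYP-D3(BJ)/def2-SVP in the gas phase. The path has a 4.5 kcal/mol reaction energy in electronic energy between the minima at the two ends of the path at B3LYP-D3(BJ)/def2-SVP in the gas phase.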